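Student: How high is the barrier for `C[CH:4]([NH:3][CH:7]1CC1)[CH2:2]O>>C/[CH:4]=[NH+:3]\[C-:7]1CC1.O[CH3:2]`, and what does its transition state look like?

Tutor: At first sight of these structures the forecaster thought of a fragmentation. Let us read the drawing slowly with that word in mind. On the left, N3 is an amine nitrogen with two carbon neighbours. One of them is C7, a carbon of the cyclopropane ring, and it holds H7. The other is C4, which carries a methyl group and the methylene carbon C2, and C2 bears the hydroxyl group. Across the arrow, the C7-H7 bond breaks, the C4-C2 bond breaks, and C2-H7 forms as a new bond, so C2 leaves as methanol. C4-N3 rises to a double bond. The organic product has a positive formal charge on N3 and a negative formal charge on C7.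

The forecaster reasoned that the electrons left on the nitrogen would push into C4. It thought that the hydrogen would leave C7 with its electrons delivered nowhere useful. It reasoned that C7 would end up as a carbanion centre and, mistakenly, that no conjugating group would be there to accept the negative charge; in fact the drawn product is an azomethine ylide, in which C7 is conjugated with the C4-N3 double bond. The forecaster judged a charge-separated product to be a very poor electronic outcome. It argued that the forming methanol could not compensate for that outcome. The forecaster assumed that the cyclic arrangement of the transfer would be an unfavourable one. It concluded that the step should be strongly uphill and that the barrier should reflect this. At the saddle point C4-C2 should be largely broken. C2-H7 should be clearly longer than a normal bond, yet it should be on its way to forming. The forecaster inferred a product-like saddle point and placed the transition state late.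

Now to the calculation. The level is ωB97M-V/def2-TZVP//B3LYP-D3(BJ)/def2-SVP in the gas phase and the energies are given in electronic energy, unless something else is named; a barrier is counted from the minimum at the reactant end of the path. Begin with the two ends of the path, where the calculation gives a reaction energy of 58.2 kcal/mol in electronic energy between the minima at the two ends of the path at ωB97M-V/def2-TZVP//B3LYP-D3(BJ)/def2-SVP in the gas phase. And how high is the climb between them? The step has a 92.0 kcal/mol barrier in electronic energy above the minimum at the reactant end of the path at ωB97M-V/def2-TZVP//B3LYP-D3(BJ)/def2-SVP in the gas phase. The blind forecast of 72.0 kcal/mol for the barrier in electronic energy above the minimum at the reactant end of the path at ωB97M-V/def2-TZVP//B3LYP-D3(BJ)/def2-SVP in the gas phase came out 20.0 kcal/mol too low.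

Which atoms are moving at the top? The transition state has a single imaginary frequency of 1286i cm-1. In that motion, C2-H7 makes up 54% of the stretching of the three forming and breaking bonds in the imaginary mode, and C7-H7 makes up 46% of the stretching of the three forming and breaking bonds in the imaginary mode. C4-C2 makes up 0% of the stretching of the three forming and breaking bonds in the imaginary mode.

Next come the distances, one bond at a time. The carbon-carbon bond that breaks shows a C4-C2 distance of 1.53 Å at the reactant end of the path and a C4-C2 distance of 2.64 Å at the transition state. The forecast of 2.25 Å for C4-C2 came out 0.39 Å too short. The new carbon-hydrogen bond on the methylene carbon shows a C2-H7 distance of 1.10 Å at the product end of the path and a C2-H7 distance of 1.48 Å at the transition state. The forecast of 1.35 Å for C2-H7 came out 0.13 Å too short. The bond that H7 is leaving, on the ring carbon, shows a C7-H7 distance of 1.10 Å at the reactant end of the path and a C7-H7 distance of 1.34 Å at the transition state. Setting the two bonds to the moving hydrogen side by side, C7-H7 at the transition state, 1.34 Å, is shorter than C2-H7, 1.48 Å.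

For the next question, how far each bond has come, the bond orders are of Wiberg's kind, in the IAO basis and the charges are IAO charges, at B3LYP-D3(BJ)/def2-SVP. The calculation has a bond order of 0.43 for C2-H7 at the transition state, a bond order of 0.51 for C7-H7 and a bond order of 0.28 for C4-C2. The carbon-nitrogen bond stands at a bond order of 1.39 for C4-N3. Between the two breaking bonds, the bond order of C4-C2 at the transition state, 0.28, is smaller than that of C7-H7, 0.51. The methylene carbon shows a charge of -0.04 e on C2 at the reactant end of the path and a charge of -0.26 e on C2 at the transition state.

What do those bond orders come to as progress? C2-H7 has made 45% of its change in bond order, and C7-H7 has made 45% of its change in bond order. C2-H7 and C7-H7 are about equally far along at the transition state, and along the path C2-H7 and C7-H7 change together. For the carbon-carbon bond, C4-C2 has made 72% of its change in bond order at the transition state. At the transition state, C7-H7 is less advanced than C4-C2. On average the three forming and breaking bonds stand at 54% of their change in bond order at the transition state. The three bonds have a synchronicity of 0.84 at the transition state, and the path has a single stage. On the position of the saddle point along the path, the blind forecast that the transition state would be late does not hold: the transition state is central.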